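`C=[C:2](/[C:1](C)=[CH:9]/C)[N:8](C)N`

To make: N8-C9. To take down to a single bond: C1-C9. The reaction as drawn is `C=[C:2](/[C:1](C)=[CH:9]/C)[N:8](C)N>>C=[C:2]1[C-:1](C)[C@@H:9](C)[N@@+:8]1(C)N`. The class of this step gathers steps that start from one molecule, drawn from a public data set and recomputed at one level, in each of which, as here, a carbon-nitrogen bond forms and a carbon-carbon double bond becomes a single bond. Membership goes by the changing bonds and by which of them share an atom, not by what else the molecule bears; the largest member has 10 non-hydrogen atoms. The reactant is an open-chain diene that carries a hydrazine unit. C2 is the branch point of the chain: it holds a terminal methylene by a double bond, and it holds N8 and C1 by single bonds. C1 bears a methyl group and is double-bonded to C9. C9 bears one hydrogen and a methyl group. N8 is a neutral nitrogen with three single bonds: to C2, to a methyl group, and to the nitrogen of an amino group. Along the chain N8, C2, C1, C9, the atoms N8 and C9 stand at opposite ends, three bonds apart as drawn. N8-C9 forms and C1-C9 drops to a single bond. The new bond closes a four-membered ring of N8, C2, C1 and C9, and the methylene on C2 stands outside that ring. The product carries two formal charges. N8 is positive, with four single bonds, and is drawn as a stereocentre. C1 is negative and bears its methyl group besides its two ring bonds. C9 is a stereocentre as well, bearing hydrogen, methyl, C1 and N8. Both barriers count from the minimum at the reactant end of the path, at B3LYP-D3(BJ)/def2-SVP, with geometries and harmonic frequencies of that level, as an ideal gas at 298.15 K and 1 atm; in this class one molecule passes through the saddle point. From electronic to Gibbs free energy a barrier adds three changes: zero-point energy, thermal enthalpy, and entropy times minus the temperature. For this step the calculation gives 60.1 kcal/mol in electronic energy and 58.4 kcal/mol in free energy: its correction is -1.7 kcal/mol. Four in five of 77 counted steps of the class show a correction from -2.6 kcal/mol to 0.0 kcal/mol, median -1.3 kcal/mol; this step's correction lies inside that range. With only the electronic barrier of a further step in hand: take off 1.3 kcal/mol, keep 1.3 kcal/mol as margin; at least four of five counted steps lay inside. For this step the median correction gives 58.8 kcal/mol, the computed barrier 58.4 kcal/mol: a gap of 0.4 kcal/mol, inside the margin.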